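`CN(C)[CH2:5][CH2:1][N+:8](C)(C)[O-:2]`

C5 carries a dimethylamino group and the hydrogen H5, and it is bonded to the methylene carbon C1. C1 in turn is joined to N8, a positively charged nitrogen that bears two methyl groups and the negatively charged oxygen O2. Across this chain the H5-C5 bond breaks, the H5-O2 bond forms, the C1-N8 bond breaks and C5-C1 rises to a double bond. The products are the alkene `[CH2:1]=[CH:5]N(C)C` and the hydroxylamine `CN(C)O`.

From the structures one would expect a single cyclic event with no intermediate. The forecaster reasoned that C5 should acquire some carbanion character as H5 leaves, and that the amino group should push the barrier up a little. It reasoned that the nitrogen lone pair should begin to conjugate with the emerging double bond. The forecaster judged that these effects would roughly cancel and leave a barrier in the usual range for this kind of elimination. The forecaster reasoned that the bonds lost and gained should balance slightly uphill in electronic energy. It expected the conjugation in the product to make the balance a touch less uphill than for a plain alkene. The forecaster concluded that the reaction should be modestly endothermic.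

The level is ωB97M-V/def2-TZVP//B3LYP-D3(BJ)/def2-SVP in the gas phase and the energies are given in electronic energy, unless something else is named; a barrier is counted from the reactant at its lowest located minimum. For the saddle point of this step, the calculation gives a barrier in electronic energy above the reactant at its lowest located minimum at ωB97M-V/def2-TZVP//B3LYP-D3(BJ)/def2-SVP in the gas phase that comes to 27.9 kcal/mol. Concerning the barrier, the blind forecast of 27.0 kcal/mol for the barrier in electronic energy above the reactant at its lowest located minimum at ωB97M-V/def2-TZVP//B3LYP-D3(BJ)/def2-SVP in the gas phase was 0.9 kcal/mol too low, which counts as a hit. Passing on to the separated products, the computed balance is a reaction energy of 1.4 kcal/mol in electronic energy between the separate, relaxed molecules of the two sides at ωB97M-V/def2-TZVP//B3LYP-D3(BJ)/def2-SVP in the gas phase. The blind forecast of 6.0 kcal/mol for the reaction energy in electronic energy between the separate, relaxed molecules of the two sides at ωB97M-V/def2-TZVP//B3LYP-D3(BJ)/def2-SVP in the gas phase was 4.6 kcal/mol too high.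

The barrier of one saddle point can be quoted as several numbers, all of them correct. Keeping the structures of the saddle point and of the minima on both sides as B3LYP-D3(BJ)/def2-SVP gave them, the barrier in electronic energy above the reactant at its lowest located minimum in the gas phase is 20.1 kcal/mol at B3LYP-D3(BJ)/def2-SVP, 27.8 kcal/mol at M06-2X/6-31G(d), 27.9 kcal/mol at ωB97X-D/6-311+G(d,p) and 27.9 kcal/mol at ωB97M-V/def2-TZVP. Read as a shift, set against B3LYP-D3(BJ)/def2-SVP, M06-2X/6-31G(d)//B3LYP-D3(BJ)/def2-SVP raises the barrier, counted from the reactant at its lowest located minimum, by 7.7 kcal/mol, both in electronic energy in the gas phase. On the same footing, set against B3LYP-D3(BJ)/def2-SVP, ωB97X-D/6-311+G(d,p)//B3LYP-D3(BJ)/def2-SVP raises the barrier, counted from the reactant at its lowest located minimum, by 7.8 kcal/mol, both in electronic energy in the gas phase.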